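Student: Which bonds have to be made and broken in this step, `O=[C:3]=[C:7](Cl)Cl.C[Si](C)(C)[C:6]#[C:5]S(C)(=O)=O>>C[Si](C)(C)[C:6]1=[C:5](S(C)(=O)=O)[C:7](Cl)(Cl)[C:3]1=O`, and what stands on the atoms that react?

Tutor: Two bonds have to be made, C7-C5 and C3-C6, and the drawing has none that breaks outright. C7-C3 drops to a single bond. C6-C5 is a triple bond on the left of the arrow and a double bond on the right. The step drawn here, read from left to right, is a [2+2] cycloaddition of a ketene with an alkyne to a cyclobutenone. A second start with the sulfonyl group turned by a quarter turn about its bond to the alkyne carbon fell back into the same saddle point (b3lyp-d3bj with def2-svp), so no second one was found, and only this one turn was tried.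

Take the left side of the arrow. The ketene is dichloroketene, a chain of three atoms, the oxygen, C3 and C7, joined by two double bonds. C3 is the central carbon of that chain, and C7 is the end carbon that bears both chlorine atoms. In the alkyne, C6 bears a trimethylsilyl group, and C5 bears a methylsulfonyl group, bound through its sulfur atom. The two alkyne carbons carry different groups, which gives the alkyne two ends to tell apart.

The right side is one molecule with a four-membered ring of carbon atoms. The new bonds pair the atoms in one particular way: C5, the carbon with the sulfonyl group, is joined to C7, the carbon with the two chlorine atoms, and C6, the carbon with the silyl group, is joined to C3, the carbon of the carbonyl group. C7 is now a saturated ring carbon, and the oxygen on C3 stands outside the ring.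

Both reaction energies are taken between the separate, relaxed molecules of the two sides, the reactant side's energy being taken off the product side's; in this class two molecules become one; the level is B3LYP-D3(BJ)/def2-SVP in the gas phase, for geometries and harmonic frequencies too. In electronic energy the reaction energy is -60.3 kcal/mol, with zero-point energy -57.6 kcal/mol: this step's correction comes to +2.7 kcal/mol. Every vibration keeps some energy even at absolute zero, its zero-point energy, and the correction is the change of that energy; one molecule made from two has more vibrations than the two had together. For the 30,156 computed steps of whatever class in which two molecules become one, the largest with 28 non-hydrogen atoms, the median of the corrections is +4.5 kcal/mol and four in five fall between +3.4 kcal/mol and +5.6 kcal/mol; so the rule by the count of molecules reads, for a step of no known class: its electronic reaction energy plus 4.5 kcal/mol, with 1.1 kcal/mol as the margin. That margin comes from the classes counted, most of them cycloadditions, and holds less often outside them. In this one class 108 steps are counted: median correction +3.9 kcal/mol, four fifths of them between +3.4 kcal/mol and +5.1 kcal/mol; this step's own correction lies under that range. To estimate the reaction energy with zero-point energy of a further step of this class, add 3.9 kcal/mol to its electronic reaction energy and allow a margin of 1.2 kcal/mol (how far that range reaches from its median: at least four in five of the counted steps stay within that margin); it is the correction's spread that the margin measures: how accurate the reaction energy is at this level is another matter. Worked on this step, the rule by the count of molecules gives -55.8 kcal/mol; the calculation has -57.6 kcal/mol; the two lie 1.8 kcal/mol apart, outside the count's margin of 1.1 kcal/mol. By the class's median, -60.3 kcal/mol plus 3.9 kcal/mol, the estimate for this step is -56.4 kcal/mol: a gap of 1.2 kcal/mol to the computed -57.6 kcal/mol, inside the class's margin of 1.2 kcal/mol; of the two the class's rule lands nearer; since the class's margin is the longer side of the class's range, a step beyond the end nearer the median can still lie inside that margin. With the geometries unchanged, a better level, ωB97M-V/def2-TZVP, gives this step an electronic reaction energy of -51.9 kcal/mol.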